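`C/[N:8]=[C:3](\C(F)(F)F)[O:1][c:5]1ccc(C2CC2)cc1`

Notes to self, one step. On the reacting atoms as drawn: N8 carries a methyl group and is double-bonded to C3, C3 carries a trifluoromethyl group, and O1 links C3 to C5, a ring carbon of a benzene ring with a cyclopropyl group para to C5. The reaction as drawn: `C/[N:8]=[C:3](\C(F)(F)F)[O:1][c:5]1ccc(C2CC2)cc1>>C[N:8]([C:3](C(F)(F)F)=[O:1])[c:5]1ccc(C2CC2)cc1`. As drawn, from left to right, this step is a Chapman rearrangement.

The reactant is an aryl imidate: one neutral molecule, with no formal charges anywhere. Starting from the ring, the chain runs C5, O1, C3, N8 and ends at the methyl carbon. C5 has no hydrogen; its three neighbours are two ring carbons and O1. N8 has two neighbours, C3 and the methyl carbon. C3 has three: N8, O1 and the carbon of the trifluoromethyl group.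

Four bonds change between these labelled atoms. C5-N8 forms and C5-O1 breaks, which takes the aryl ring from O1 over to N8. O1-C3 rises to a double bond and C3-N8 drops to a single bond. No hydrogen changes place. The methyl, trifluoromethyl and cyclopropyl groups keep their bonds, and the three-membered ring and the six-membered ring are untouched. Nothing enters or leaves, so reactant and product are isomers.

The product is a tertiary amide. New in it are the C5-N8 bond and the carbonyl at C3, with C3 as the sole neighbour of O1. N8 now bears the methyl group, the aryl ring and C3.

Electronic energies in the gas phase, barriers from the reactant at its lowest located minimum; both levels on geometries from B3LYP-D3(BJ)/def2-SVP. This step's barrier is 48.6 kcal/mol at M06-2X/def2-TZVP and 44.6 kcal/mol at ωB97M-V/def2-TZVP: it moves by -4.0 kcal/mol. That move has a median of -3.0 kcal/mol in its class (102 steps computed alike) and runs from -3.7 kcal/mol to -2.7 kcal/mol in eight of ten: this step lies under the lower end of that span. For a next step of this class computed alike: add the class's median to the barrier at M06-2X/def2-TZVP and allow for 0.7 kcal/mol: so near the sum came to the barrier at ωB97M-V/def2-TZVP in eight of ten or more of these steps. This step's own sum, 45.6 kcal/mol, misses its barrier at ωB97M-V/def2-TZVP by 1.0 kcal/mol: more than the allowance.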